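On seeing `CC[C:4]([CH2:7][O:8][CH:6]=[CH2:3])=[CH2:9]` next to `CC[C:4](=[CH2:7])[CH2:9][CH2:3][CH:6]=[O:8]`, the forecaster thought of a six-membered cyclic rearrangement in which everything moves in a single event. The drawn structures give the bookkeeping. O8-C7 breaks. C3-C9 forms between the two methylene ends. C6-O8 rises to a double bond and becomes the aldehyde group, and C7-C4 rises to a double bond as well. C3-C6 drops to a single bond, and so does C4-C9. The reacting atoms form a ring of six atoms at the transition state, in a chair shape.

The forecaster reasoned that the ethyl group on C4 sits on an atom that neither makes nor breaks a bond. Its influence was therefore expected to be mild, and the forecaster expected a barrier close to that of the skeleton stripped of the ethyl group, lowered slightly by it. The forecaster argued that trading an enol ether for a carbonyl group would release a good deal of energy, and that this should keep the new carbon-carbon bond on the reactant side of its course. The carbon-oxygen bond was expected to be further along, clearly stretched yet still uncleaved. The new carbon-carbon contact should, the forecaster thought, still be much longer than a single bond. Weighing the two coordinates against each other, the forecaster concluded that the transition state would be central.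

Now to the optimised saddle point, which has a single imaginary frequency of 452i cm-1. Start with the bond that goes. It begins with an O8-C7 distance of 1.42 Å at the reactant end of the path, and the saddle point shows an O8-C7 distance of 1.93 Å at the transition state. On this length, the forecast of 1.92 Å for O8-C7 came out 0.01 Å too short, which counts as a hit. The bond that comes is next: the calculation finds a C3-C9 distance of 2.34 Å, on its way to a C3-C9 distance of 1.54 Å at the product end of the path. The blind forecast of 2.27 Å for C3-C9 at the transition state came out 0.07 Å too short, which counts as a hit.

How far has each bond come? A word on terms is needed here: by bond order is meant the Wiberg bond order in the IAO basis, by charge the IAO charge, at B3LYP-D3(BJ)/def2-SVP. The ring holds a bond order of 0.44 for O8-C7 at the transition state and a bond order of 0.32 for C3-C9. Counted as progress, O8-C7 has covered 53% of the way to its product bond order, while C3-C9 has covered 32% of the way to its product bond order. Over the pair, on average the two forming and breaking bonds stand at 43% of their change in bond order. As to where the saddle point lies, the blind forecast that the transition state would be central holds: the saddle point is central.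

That leaves the height of the climb. The convention for energies: unless something else is named, an energy here is an electronic energy at ωB97M-V/def2-TZVP on geometries from B3LYP-D3(BJ)/def2-SVP in the gas phase, and a barrier is counted from the minimum at the reactant end of the path. The rearrangement comes with a -17.7 kcal/mol reaction energy in electronic energy between the minima at the two ends of the path at ωB97M-V/def2-TZVP//B3LYP-D3(BJ)/def2-SVP in the gas phase. To get there the molecule has to cross a barrier of 32.8 kcal/mol in electronic energy above the minimum at the reactant end of the path at ωB97M-V/def2-TZVP//B3LYP-D3(BJ)/def2-SVP in the gas phase. Against that figure, the blind forecast of 29.0 kcal/mol for the barrier in electronic energy above the minimum at the reactant end of the path at ωB97M-V/def2-TZVP//B3LYP-D3(BJ)/def2-SVP in the gas phase came out 3.8 kcal/mol too low.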